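Which bonds have to be made and broken, and between which named atoms, in `[BH3-:9][NH3+:8].CC(C)CC[C:7](C)=[O:3]>>[BH2:9][NH2:8].CC(C)CC[C@@H:7](C)[OH:3]`?

As drawn, from left to right, this step is a transfer of two hydrogens from an amine borane to a carbonyl group.

Two bonds form, H8-O3 and H9-C7, and two break, H8-N8 and B9-H9. H8 passes from N8 to O3, and H9 passes from B9 to C7. C7-O3 drops to a single bond. Six atoms carry these changes: H9, H8, B9, N8, C7 and O3. No carbon-carbon bond forms or breaks.

What does the molecule that gives up the two hydrogens look like? In `[BH3-:9][NH3+:8]`, B9 and N8 are joined by a single bond. B9 carries H9 and two other hydrogens; N8 carries H8 and two other hydrogens. As drawn, N8 bears a formal positive charge and B9 a formal negative charge.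

What sits at the carbonyl group? The partner `CC(C)CC[C:7](C)=[O:3]` is an open chain of seven carbons with no ring and no stereocentre. C7 is double-bonded to O3 and carries two carbon groups: a methyl group, and a chain of two methylene groups ending in a carbon that bears two methyl groups. That branching carbon stands three bonds from C7. As drawn, neither C7 nor O3 carries a hydrogen.

What is new in the products? In `CC(C)CC[C@@H:7](C)[OH:3]`, C7 now bears the former H9 and is a stereocentre, drawn with one configuration, and O3 bears the former H8 as a hydroxyl group. In `[BH2:9][NH2:8]`, B9 and N8 each keep two hydrogens, and neither atom carries a formal charge.

Counted from the complex of the two partners: electronic energies, gas phase, geometries from B3LYP-D3(BJ)/def2-SVP throughout. Counted from the separated molecules this step's barrier at B3LYP-D3(BJ)/def2-SVP is 0.5 kcal/mol: the two first bind to a complex 13.3 kcal/mol below them, and it is from that complex that the climb to the saddle point starts; so the barriers here count from it. Keep basis-set superposition in mind: with a double-zeta basis, partners that sit close use each other's basis functions, so the complex and the saddle point both come out a few kcal/mol too low relative to the separated molecules.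

This step's barrier is 13.8 kcal/mol at B3LYP-D3(BJ)/def2-SVP and 15.3 kcal/mol at B3LYP-D3(BJ)/def2-TZVP: it moves by +1.5 kcal/mol. Its class, 155 steps computed alike, has a median of +1.4 kcal/mol for that change, with eight of ten from +0.7 kcal/mol to +1.9 kcal/mol: this step lies inside that span. What to allow for on a next step of this class computed alike: 0.7 kcal/mol around the barrier at B3LYP-D3(BJ)/def2-SVP with the class's median added, as in eight of ten or more of these steps. For this step too the sum came within the allowance: 15.2 kcal/mol, 0.1 kcal/mol from its barrier at B3LYP-D3(BJ)/def2-TZVP; with nothing added the two barriers lie 1.5 kcal/mol apart; this step is one of the 155 steps counted.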